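`N#CC[C:9](CC#N)=[S+:1][O-:6].C[C:3]#[C:8]CO`

Two bonds have to be made in this step, C9-C3 and O6-C8: `N#CC[C:9](CC#N)=[S+:1][O-:6].C[C:3]#[C:8]CO>>C[C:3]1=[C:8](CO)[O:6][S:1][C:9]1(CC#N)CC#N`. Nothing has to be broken outright. C9-S1 drops to a single bond. C3-C8 is drawn triple on the left and double on the right.

As drawn, from left to right, this step is a 1,3-dipolar cycloaddition of a sulfine (a thiocarbonyl oxide) to an alkyne.

I read the partners now. C9 carries two cyanomethyl groups and is double-bonded to S1. S1 carries O6, with a formal plus charge on S1 and a formal minus charge on O6. In the product both atoms are neutral. On the other partner, C3 bears a methyl group and C8 bears a hydroxymethyl group. I pair the ends: C9 goes to C3, O6 goes to C8. The ring drawn in the product runs C3, C8, O6, S1, C9, which makes five atoms. At the saddle point the reacting atoms form a ring of five atoms.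

Next I pin down the structures. The saddle point and the minima on both sides were optimised at B3LYP-D3(BJ)/def2-SVP in gas phase. Every other level is a single point on those structures. How high is the barrier at the level of the geometry? What does each other level give for it? And what reaction energy goes with each?

What follows is electronic energy at B3LYP-D3(BJ)/def2-SVP in the gas phase, with each barrier counted from the separated molecules, wherever nothing else is named. My starting value is a barrier of 7.7 kcal/mol at B3LYP-D3(BJ)/def2-SVP in the gas phase, in electronic energy, above the separated molecules. The first single point brings a barrier of 19.2 kcal/mol at B3LYP/def2-SVP//B3LYP-D3(BJ)/def2-SVP in the gas phase, in electronic energy, above the separated molecules. I move on to the next name and get a barrier of 7.9 kcal/mol at PBE0-D3(BJ)/def2-SVP//B3LYP-D3(BJ)/def2-SVP in the gas phase, in electronic energy, above the separated molecules. Two levels remain, with one functional and two basis sets. With the first basis set I get a barrier of 11.3 kcal/mol at M06-2X/6-31G(d)//B3LYP-D3(BJ)/def2-SVP in the gas phase, in electronic energy, above the separated molecules. With the second I get a barrier of 13.4 kcal/mol at M06-2X/6-311+G(d,p)//B3LYP-D3(BJ)/def2-SVP in the gas phase, in electronic energy, above the separated molecules.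

Now the reaction energies, level by level, in that order. I begin with a -65.4 kcal/mol reaction energy at B3LYP-D3(BJ)/def2-SVP in the gas phase, in electronic energy, between the separate, relaxed molecules of the two sides. Then I note a -53.5 kcal/mol reaction energy at B3LYP/def2-SVP//B3LYP-D3(BJ)/def2-SVP in the gas phase, in electronic energy, between the separate, relaxed molecules of the two sides. The next entry is a -72.0 kcal/mol reaction energy at PBE0-D3(BJ)/def2-SVP//B3LYP-D3(BJ)/def2-SVP in the gas phase, in electronic energy, between the separate, relaxed molecules of the two sides. After it I write a -69.8 kcal/mol reaction energy at M06-2X/6-31G(d)//B3LYP-D3(BJ)/def2-SVP in the gas phase, in electronic energy, between the separate, relaxed molecules of the two sides. I close this round with a -63.5 kcal/mol reaction energy at M06-2X/6-311+G(d,p)//B3LYP-D3(BJ)/def2-SVP in the gas phase, in electronic energy, between the separate, relaxed molecules of the two sides.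

Now I return to the barrier and set each level against the level of the geometry. I keep the order. Going from B3LYP-D3(BJ)/def2-SVP to B3LYP/def2-SVP//B3LYP-D3(BJ)/def2-SVP, in electronic energy in the gas phase, raises the barrier, counted from the separated molecules, by 11.5 kcal/mol. I take the next name. Going from B3LYP-D3(BJ)/def2-SVP to PBE0-D3(BJ)/def2-SVP//B3LYP-D3(BJ)/def2-SVP, in electronic energy in the gas phase, moves the barrier, counted from the separated molecules, by 0.2 kcal/mol: the two values count as about the same. Then I take the two basis sets in turn. Going from B3LYP-D3(BJ)/def2-SVP to M06-2X/6-31G(d)//B3LYP-D3(BJ)/def2-SVP, in electronic energy in the gas phase, raises the barrier, counted from the separated molecules, by 3.6 kcal/mol. One level is left. Going from B3LYP-D3(BJ)/def2-SVP to M06-2X/6-311+G(d,p)//B3LYP-D3(BJ)/def2-SVP, in electronic energy in the gas phase, raises the barrier, counted from the separated molecules, by 5.7 kcal/mol. Outside that comparison, ωB97M-V/def2-TZVP, which benchmarks usually find more accurate, gives this step a barrier of 20.3 kcal/mol and a reaction energy of -53.7 kcal/mol on the same geometries.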